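Which bonds change in `CC/[N:9]=[C:4](\C)[CH-:1][N+:5]#[C:7]C>>CC[n:9]1[c:7](C)[n:5][cH:1][c:4]1C`, and how high is the barrier of this step?

The one bond that has to be made is C7-N9, and no bond has to be broken outright: three bonds already present change their order. The reactant as drawn is an open chain. An ethyl group stands on N9, and N9 is double-bonded to C4. C4 carries a methyl group and is singly bonded to C1. C1 carries one hydrogen and a formal negative charge and is joined to N5. N5 carries a formal positive charge and is triple-bonded to C7, and C7 carries the second methyl group. The two formal charges stand on neighbouring atoms and cancel, so the molecule is neutral overall.

The chain N9, C4, C1, N5, C7 has five atoms, and N9 and C7 are its two ends. A bond between these two ends closes a five-membered ring, with the ethyl group on N9 and the methyl group on C7 as substituents of the ring.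

The product as drawn is that ring, an imidazole. Written with localised double bonds, it gives each of the remaining changes. C4-N9 drops to a single bond, and N9 ends with three single bonds, to the ethyl group, C4 and C7. C1-C4 rises to a double bond, and C1 keeps its hydrogen. C7-N5 drops to a double bond, and N5 stands in the ring with no substituent. The methyl groups stay on C4 and C7, C1 stays joined to N5, and both formal charges are gone. All four bond changes belong to the same step, and the question left is how high its barrier stands.

Energies are electronic, at B3LYP-D3(BJ)/def2-SVP; the barrier is counted from the minimum at the reactant end of the path; each number in a solvent rests on single points at the gas-phase geometries and is set against the gas phase; 0.5 kcal/mol or less counts as about the same. The calculation finds a barrier of 1.1 kcal/mol in the gas phase for this ring closure. In acetonitrile the conductor-like model raises the barrier by 1.1 kcal/mol and SMD raises it by 1.1 kcal/mol. In toluene the conductor-like model raises the barrier by 0.6 kcal/mol and SMD raises it by 0.5 kcal/mol: the second counts as about the same as in the gas phase. Acetonitrile and toluene leave the barrier about where the other does, 0.5 kcal/mol apart, both in the conductor-like model. The charges are IAO charges. The labelled atoms are N9, C4, C1, N5 and C7 as drawn, and at them C7-N9 forms, C1-C4 rises to a double bond, C7-N5 drops to a double bond and C4-N9 drops to a single bond. The labelled atoms bear about as much charge, whatever its sign, at the transition state as at the reactant end of the path. Of every 100 steps computed alike whose labelled atoms bear about as much charge, signs aside, at the transition state, acetonitrile in the conductor-like model lowers the barrier in 46, leaves it about the same in 36 and raises it in 18: this step is one of the 18 with the higher barrier; in SMD acetonitrile raises this step's barrier.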